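How high is the barrier when this four-membered ring falls apart, and how far have its bonds come at the top?

The forecaster pictured a concerted but asynchronous transition state with zwitterionic character. Let me show you what it had in front of it. The reaction is `C[C@:4]1(c2ccoc2)[CH2:1][C:6](=O)[O:9]1>>C[C:4](c1ccoc1)=[CH2:1].O=[C:6]=[O:9]`. The ring of the reactant has four members. C4 carries a methyl group and a furyl ring, and its ring neighbours are C1 and O9. C1 is a methylene, and it joins C4 to the carbonyl carbon C6, which closes the ring through O9.

As drawn, from left to right, this step is a loss of carbon dioxide from a beta-lactone ([2+2] cycloreversion to an alkene).

On the drawn structures, C1-C6 and C4-O9 break, C1-C4 rises to a double bond and O9-C6 gains double-bond character.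

The forecaster reasoned that the methyl group and furyl ring on C4 would stabilise positive charge there, and that C4-O9 would therefore stretch furthest. The forecaster expected the departing carboxylate fragment to hold the negative charge. It reasoned that C1-C6 would lag and would be only moderately stretched. The forecaster argued that the same two groups on C4 should make the barrier lower than that of a bare ring of this kind. It concluded that the transition state would be central, with progress along the oxygen side and the alkene not yet formed.

So to the calculation: what follows is enthalpy at ωB97M-V/def2-TZVP on geometries from B3LYP-D3(BJ)/def2-SVP in the gas phase wherever nothing else is named, with each barrier counted from the reactant at its lowest located minimum. Look at the two ends of the step, the reactant and the products, before the climb between them. The step as a whole comes with a reaction energy of -10.0 kcal/mol in enthalpy between the separate, relaxed molecules of the two sides at ωB97M-V/def2-TZVP//B3LYP-D3(BJ)/def2-SVP in the gas phase. And the route from one end to the other? The path runs in one stage.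

Now the height you asked about, which I give for all five methods. On the geometries optimised at B3LYP-D3(BJ)/def2-SVP, the saddle point's and those of the minima on both sides, the barrier in enthalpy above the reactant at its lowest located minimum in the gas phase comes to 26.6 kcal/mol at B3LYP-D3(BJ)/def2-SVP, 25.9 kcal/mol at B3LYP-D3(BJ)/6-31G(d), 36.5 kcal/mol at M06-2X/6-31G(d), 31.2 kcal/mol at ωB97X-D/def2-TZVP and 33.0 kcal/mol at ωB97M-V/def2-TZVP. The blind forecast of 32.0 kcal/mol for the barrier in enthalpy above the reactant at its lowest located minimum at ωB97M-V/def2-TZVP//B3LYP-D3(BJ)/def2-SVP in the gas phase lies 1.0 kcal/mol under the calculated value and counts as a hit.

Next the geometry, one bond at a time. Begin with the bond from the methylene to the carbonyl carbon. The calculation starts from C1-C6 at 1.52 Å at the reactant end of the path and arrives at C1-C6 at 1.69 Å at the transition state. The forecast of 1.80 Å for C1-C6 is 0.11 Å longer than the calculated value and counts as a hit.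

Turn now to the bond from C4 to the ring oxygen. The optimised structures have C4-O9 at 1.48 Å at the reactant end of the path and C4-O9 at 2.29 Å at the transition state. The forecast of 2.10 Å for C4-O9 is 0.19 Å shorter than the calculated value.

A length is one measure and a bond order another. The bond orders are of Wiberg's kind, in the IAO basis and the charges are IAO charges, at B3LYP-D3(BJ)/def2-SVP. Set the two breaking bonds side by side: the bond order of C1-C6 at the transition state, 0.67, is larger than that of C4-O9, 0.13. The other two ring bonds stand at C1-C4 with a bond order of 1.17 at the transition state and O9-C6 with a bond order of 1.49. Expressed as progress, C1-C6 has made 29% of its change in bond order, and C4-O9 has made 85% of its change in bond order. The two breaking bonds have made 57% of their change in bond order on average. As for the overall look of the saddle point, the blind forecast that the transition state would be central holds: this is a central transition state.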